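Start with the reactant, `C[C@]1(C2CC2)C[C@H:7]2[CH:9]=[N:2][C@@H:1]1[N:3]=[N:6]2`. C1 carries one hydrogen and has three heavy neighbours: N2, N3 and a quaternary carbon that bears the methyl and the cyclopropyl group. C7 also carries one hydrogen, and its heavy neighbours are a methylene carbon, C9 and N6. C9 is doubly bonded to N2, and N3 is doubly bonded to N6. Three two-atom bridges therefore span C1 and C7: N3 with N6, N2 with C9, and the quaternary carbon with the methylene.

The whole step as drawn: `C[C@]1(C2CC2)C[C@H:7]2[CH:9]=[N:2][C@@H:1]1[N:3]=[N:6]2>>C[C@]1(C2CC2)C[CH:7]=[CH:9][N:2]=[CH:1]1.[N:6]#[N:3]`.

As drawn, from left to right, this step is a retro-Diels-Alder loss of dinitrogen from the bicyclic adduct of an azine and an alkene.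

Reading the two sides against each other, C7-N6 and N3-C1 break. N6-N3 rises to a triple bond and leaves as `N#N`. C7-C9 rises to a double bond, C1-N2 rises to a double bond, and N2-C9 drops to a single bond. What remains is `C[C@@]1(C2CC2)C=NC=CC1`, a single six-membered ring. The methyl group, the cyclopropyl group and the methylene appear nowhere in the list of changing bonds.

From these structures, the forecaster expected the loss of nitrogen to run in one stage, with no intermediate. The forecaster reasoned that the second carbon-nitrogen bond would go on the same downhill slope once the other had largely broken. The forecaster argued that the groups around the two bridgeheads would decide which bond goes first. It reasoned that the lone pair of N2 should help C1 and weaken the bond from C1 to N3. The forecaster expected weaker help at C7 from its neighbour C9. The forecaster concluded that N3-C1 would lengthen first and that C7-N6 would follow. For the height of the barrier, the forecaster judged that partial conjugation and the bridged framework would put this case between two others: the easy loss of nitrogen from unsaturated bridged relatives and the harder loss from saturated ones. It pictured a transition state roughly midway along the path.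

Now the path itself, and two conventions to fix for later reading. By bond order is meant the Wiberg bond order in the IAO basis. Also, energies are given in electronic energy at B3LYP-D3(BJ)/def2-SVP in the gas phase, unless something else is named, and a barrier is counted from the minimum at the reactant end of the path.

The things to watch are the two carbon-nitrogen bonds that have to go, C7-N6 and N3-C1, and the energy beside them. At 1% of the stretch of the path in which the bonds change the electronic energy at B3LYP-D3(BJ)/def2-SVP in the gas phase is 1.3 kcal/mol above the minimum at the reactant end of the path, with C7-N6 at 1.58 Å (bond order 0.87), N3-C1 at 1.57 Å (0.87).

How high is the top of the climb? The calculation finds a 7.1 kcal/mol barrier in electronic energy above the minimum at the reactant end of the path at B3LYP-D3(BJ)/def2-SVP in the gas phase. Right beside it stands a 10.1 kcal/mol barrier in electronic energy above the minimum at the reactant end of the path at ωB97M-V/def2-TZVP//B3LYP-D3(BJ)/def2-SVP in the gas phase.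

On the height, the blind forecast of 30.0 kcal/mol for the barrier in electronic energy above the minimum at the reactant end of the path at B3LYP-D3(BJ)/def2-SVP in the gas phase lies 22.9 kcal/mol over the calculated value.

And where on the path does that top sit? The transition state lies at 26% of the stretch of the path in which the bonds change. As for its position, the blind forecast that the transition state would be central does not hold: judged by how far the bond changes have come, the transition state is early.

Do the two carbon-nitrogen bonds change together or one after the other? C7-N6 and N3-C1 are about equally far along at the transition state. C7-N6 is half changed at 32% of the stretch of the path in which the bonds change. N3-C1 is half changed at 35% of that stretch. Concerning the sequence, the blind forecast that N3-C1 would change before C7-N6 along the path stays open: the calculation does not settle it. The forecast that the path would run in one stage holds: along the path the bonds change in one stage.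

Next, past the top, look again at the same two bonds and at where the energy now stands. At 50% of the stretch of the path in which the bonds change the electronic energy at B3LYP-D3(BJ)/def2-SVP in the gas phase is 1.1 kcal/mol below the minimum at the reactant end of the path, with C7-N6 at 2.11 Å (bond order 0.24), N3-C1 at 2.04 Å (0.27). The point at 50% of that stretch is not the path's end: its energy stands 33.2 kcal/mol above the minimum at the product end of the path. For the whole step the calculation gives a -34.3 kcal/mol reaction energy in electronic energy between the minima at the two ends of the path at B3LYP-D3(BJ)/def2-SVP in the gas phase.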